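`O=[c:2]1[o:9][c:5](-c2ccc(Cc3ccccc3)o2)[n:1][s:8]1`

Which of the bonds C5-O9, S8-C2, C5-N1 and C2-O9 have to be broken and which made in `O=[c:2]1[o:9][c:5](-c2ccc(Cc3ccccc3)o2)[n:1][s:8]1>>O=[C:2]=[O:9].c1ccc(Cc2ccc([C:5]#[N+:1][S-:8])o2)cc1`, and what barrier does this step have in two kinds of calculation?

As drawn, from left to right, this step is a loss of carbon dioxide from a 1,3,4-oxathiazol-2-one to a nitrile sulfide.

Two bonds have to break, C5-O9 and S8-C2, and both lie in the five-membered ring of the reactant. No bond forms between atoms that were unbonded: C5-N1 and C2-O9 join atoms that are already neighbours, and each of these two bonds gains in order. The ring of `O=[c:2]1[o:9][c:5](-c2ccc(Cc3ccccc3)o2)[n:1][s:8]1` runs from C2 to O9, C5, N1 and S8, and back to C2. C2 is a carbonyl carbon: it bears an exocyclic oxygen by a double bond and stands between O9 and S8. C5 stands between O9 and N1, has a double bond to N1 as drawn, and carries a furan ring, joined through a carbon next to the furan oxygen. The other carbon next to that oxygen bears a benzyl group, in which a methylene carbon links the furan ring to a phenyl ring. None of the bonds in the furan ring or the benzyl group changes, and the single bond between nitrogen and sulfur stays in place.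

With C5-O9 and S8-C2 broken, the five-membered ring is gone and two molecules stand in its place. In `O=[C:2]=[O:9]`, C2-O9 rises to a double bond, and C2 now bears two oxygens by double bonds. In `[S-:8][N+:1]#[C:5]c1ccc(Cc2ccccc2)o1`, C5-N1 rises to a triple bond; N1 now carries a formal positive charge, and S8, at the end of the chain, a formal negative charge.

Gas phase, electronic energies, barriers from the reactant at its lowest located minimum; the geometries come from B3LYP-D3(BJ)/def2-SVP. 35.1 kcal/mol at B3LYP/def2-SVP, 35.0 kcal/mol at B3LYP-D3(BJ)/def2-SVP: this step's barrier moves by -0.1 kcal/mol between the two. The 97 steps of its class computed alike show -0.2 kcal/mol in the median for that change, eight of ten between -0.4 kcal/mol and -0.1 kcal/mol: this step lies at the upper edge of that span. A small median move, -0.2 kcal/mol: on a next step of this class computed alike allow for 0.2 kcal/mol around the barrier at B3LYP/def2-SVP with the median added: so near the sum came to the barrier at B3LYP-D3(BJ)/def2-SVP in eight of ten or more of these steps. For this step too the sum came within the allowance: 34.9 kcal/mol, 0.1 kcal/mol from its barrier at B3LYP-D3(BJ)/def2-SVP. This step's barrier is better taken from ωB97M-V/def2-TZVP, which on the same geometries gives 42.7 kcal/mol.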